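Let us put the step on the board and read it slowly: `[CH:6]#[N+:8][S-:5].CC(C)[C:2]1=[CH:3]CCC1>>CC(C)[C@@:2]12CCC[C@@H:3]1[CH:6]=[N:8][S:5]2`. The forecaster thought at once of a filled alkene orbital reaching into the empty orbital of a dipole. As drawn, from left to right, this step is a 1,3-dipolar cycloaddition of a nitrile sulfide to an alkene. Partner A is `[CH:6]#[N+:8][S-:5]`, which bears S5, C6 and N8, and partner B is `CC(C)[C:2]1=[CH:3]CCC1`, which bears C2 and C3.

We read the drawing atom by atom before we go on. Partner A is a short chain that runs from C6 through N8 to S5, with a triple bond at its carbon end and formal charges on N8 and S5. Partner B is a five-membered ring with one double bond. That double bond joins C3 to C2. C2 carries the isopropyl group, and C3 carries one hydrogen. Two bonds form, C6-C3 and S5-C2. The triple bond C6-N8 becomes a double bond, and C3-C2 drops to a single bond. The product holds two five-membered rings that share one bond.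

We stay with the forecaster's reasoning for a moment, with nothing computed yet on the board. The forecaster expected the empty orbital of the dipole to be largest on C6. It reasoned that the filled orbital of the alkene would be largest on C3, and that C6-C3 should be the bond to advance the more. The forecaster reasoned that S5 was a large soft atom bonding at long range. It thought that C2 would be harder to reach with its isopropyl group, so S5-C2 should stay clearly the longer contact. The forecaster argued that the isopropyl group and the ring would add some cost to the climb. It judged that both bonds would still be short of their final values at the transition state and that the alkene would be only partly pyramidalized. The forecaster concluded that the transition state would be central.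

We now turn to the calculation and take the geometry. The path runs in one stage. The optimised saddle point has a C6-C3 distance of 2.20 Å at the transition state. The forecast of 2.15 Å for C6-C3 came out 0.05 Å too short, which counts as a hit. On the sulfur side of the ring we find an S5-C2 distance of 3.07 Å. The forecast of 2.55 Å for S5-C2 came out 0.52 Å too short. The path ends with a C6-C3 distance of 1.51 Å at the product end of the path and an S5-C2 distance of 1.89 Å.

We come to the energy next, and we want its convention on the board. Unless something else is named, an energy here is an electronic energy at ωB97M-V/def2-TZVP on geometries from B3LYP-D3(BJ)/def2-SVP in the gas phase, and a barrier is counted from the separated molecules. It helps to pull the two molecules apart in thought at the saddle point and to price each one. The electronic distortion energy of partner B at B3LYP-D3(BJ)/def2-SVP in the gas phase, 6.6 kcal/mol, is smaller than that of partner A, 12.0 kcal/mol. The 12.0 kcal/mol of electronic energy to distort partner A, the 6.6 kcal/mol of electronic energy to distort partner B and the electronic interaction energy of -14.8 kcal/mol between them add up to the barrier of 3.8 kcal/mol in electronic energy above the separated molecules at B3LYP-D3(BJ)/def2-SVP in the gas phase. The climb we care about comes to a 9.5 kcal/mol barrier in electronic energy above the separated molecules at ωB97M-V/def2-TZVP//B3LYP-D3(BJ)/def2-SVP in the gas phase. The blind forecast of 16.0 kcal/mol for the barrier in electronic energy above the separated molecules at ωB97M-V/def2-TZVP//B3LYP-D3(BJ)/def2-SVP in the gas phase came out 6.5 kcal/mol too high. The whole step carries a -53.9 kcal/mol reaction energy in electronic energy between the separate, relaxed molecules of the two sides at ωB97M-V/def2-TZVP//B3LYP-D3(BJ)/def2-SVP in the gas phase.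

We look next at the frontier orbitals of the separate partners. The gap from the HOMO of partner A to the LUMO of partner B at B3LYP-D3(BJ)/def2-SVP, 6.9 eV, is larger than the gap from the HOMO of partner B to the LUMO of partner A at B3LYP-D3(BJ)/def2-SVP, 5.6 eV. Now the electrons at the saddle point, and for that we fix our terms. The bond orders are of Wiberg's kind, in the IAO basis and the charges are IAO charges, at B3LYP-D3(BJ)/def2-SVP. In the calculation partner A has taken up 0.08 e of charge at the transition state, and partner B has given up 0.08 e of charge at the transition state.

Last on the board comes the look of the saddle point, and we write the bonds in a column. The two new bonds stand at a bond order of 0.29 for C6-C3 at the transition state and a bond order of 0.18 for S5-C2. The two old bonds of the partners stand at a bond order of 2.24 for C6-N8 and a bond order of 1.59 for C3-C2. C6-C3 has made 29% of its change in bond order, and S5-C2 has made 19% of its change in bond order. The two forming bonds have made 24% of their change in bond order on average, with a synchronicity of 0.80 at the transition state. The blind forecast that the transition state would be central does not hold: the transition state is early.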